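Which bonds change when the two partners in `O=[C:2]=[CH2:8].C[Si](C)(C)[CH:5]=[C:4]=O>>C[Si](C)(C)[C@@H:5]1[C:2](=O)[CH2:8][C:4]1=O` combine, and how high is the barrier of this step?

Start with the groups on the reacting atoms. The partner `C[Si](C)(C)[CH:5]=[C:4]=O` is trimethylsilylketene: C5 carries the trimethylsilyl group and one hydrogen, and C4 carries the oxygen. The partner `[CH2:8]=[C:2]=O` is ketene itself: C8 is a methylene end with two hydrogens, and C2 carries the oxygen. The silicon group stands directly on one reacting atom, C5, and next to a second, C4, while the other partner has hydrogens alone on its end carbon.

Each partner consists of an end carbon and an inner carbon joined by a double bond, and the inner carbon has a second double bond, to oxygen. The product pairs unlike positions: the end carbon C8 is bonded to the inner carbon C4, and the end carbon C5 is bonded to the inner carbon C2. Two bonds form, C8-C4 and C2-C5, and no bond breaks. C8-C2 drops to a single bond, and C5-C4 drops to a single bond. The two carbon-oxygen double bonds stand on both sides of the reaction as drawn.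

The product as drawn is a four-membered carbocycle with two ketone groups. Going round it, one meets C5, C2, C8, C4 and C5 again. C2 and C4 are the ketone carbons, and each is bonded to both C5 and C8. C5 still bears the trimethylsilyl group and its hydrogen, and C8 is a methylene group of the ring. The whole change belongs to one step, with one saddle point between the complex of the two partners and the product.

Energies are electronic, at B3LYP-D3(BJ)/def2-SVP; the barrier is counted from the complex of the two partners; each number in a solvent rests on single points at the gas-phase geometries and is set against the gas phase; 0.5 kcal/mol or less counts as about the same. For this step the calculation finds a barrier of 27.8 kcal/mol in the gas phase. With the conductor-like model, acetonitrile lowers the barrier by 5.7 kcal/mol; toluene lowers it by 2.9 kcal/mol. With SMD, acetonitrile lowers the barrier by 7.0 kcal/mol; toluene lowers it by 4.0 kcal/mol. Between the conductor-like model and SMD the barrier differs most for acetonitrile: by 1.3 kcal/mol, SMD's being the lower. By charge is meant the IAO charge. The labelled atoms are C2 and C8 of ketene and C4 and C5 of trimethylsilylketene as drawn; C8-C4 and C2-C5 form at them, and C8-C2 and C5-C4 drop to single bonds. The labelled atoms bear 0.20 e less charge, whatever its sign, at the transition state than at the reactant end of the path. In every 100 steps computed alike whose labelled atoms bear over 0.10 e less charge, signs aside, at the transition state, acetonitrile in the conductor-like model lowers the barrier in 31, raises it in 33 and leaves it about the same in 36: this step belongs to the 31 with the lower barrier; in SMD acetonitrile lowers this step's barrier.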